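Notes to self on `O=C(C(F)(F)F)[c:2]1nc[cH:7][n:5][n:1]1.c1ccc(C[C:6]#[CH:4])nc1>>O=C(C(F)(F)F)[c:2]1nc[cH:7][c:6](Cc2ccccn2)[cH:4]1.[N:5]#[N:1]`: the bonds to make are C2-C4 and C7-C6, and the bonds to break are C2-N1 and N5-C7. Here partner A is `O=C([c:2]1nc[cH:7][n:5][n:1]1)C(F)(F)F`, which bears N1, C2, N5 and C7, and partner B is `[CH:4]#[C:6]Cc1ccccn1`, which bears C4 and C6. As drawn, from left to right, this step is a Diels-Alder reaction of a triazine or pyridazine with an alkyne in which dinitrogen leaves in the same kinetic step. From the saddle point the path followed at this level leads down to the aromatic ring and dinitrogen and passes the bicyclic adduct's geometry without stopping at a minimum.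

Partner A is a six-membered ring with three nitrogens. N1 and N5 are bonded to each other, and they leave as dinitrogen. C2 carries a carbonyl group with a trifluoromethyl group on it, and C7 carries a hydrogen. On partner B, C4 is the alkyne end with its hydrogen, and C6 carries the methylene group that links to the pyridine ring. C4 bonds to C2 and C6 bonds to C7, so the two alkyne carbons become ring atoms of the product.

Open questions. Do the two new bonds grow in step, or does one run ahead? Have C2-N1 and N5-C7 started to give way by the saddle point? Which partner gives electrons? What does it cost to bend each partner into shape? How high is the barrier, and where does the step end?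

Geometry comes first. The optimised saddle point has a single imaginary frequency of 481i cm-1 and 2.16 Å for C2-C4 and 2.18 Å for C7-C6 and 1.40 Å for C2-N1 and 1.38 Å for N5-C7 at the transition state. What moves in that mode? C7-C6 makes up 51% of the stretching of the four forming and breaking bonds in the imaginary mode, and C2-C4 makes up 46% of the stretching of the four forming and breaking bonds in the imaginary mode.

Now for how far each bond has come. For the notes, the bond orders are of Wiberg's kind, in the IAO basis and the charges are IAO charges, at B3LYP-D3(BJ)/def2-SVP. The bond order of C2-C4 at the transition state, 0.34, and that of C7-C6, 0.34, are about the same, and along the path C2-C4 and C7-C6 change together. For the two bonds that form, C2-C4 stands at 25% of its change in bond order at the transition state and C7-C6 stands at 24% of its change in bond order. For the two that break, C2-N1 stands at 17% of its change in bond order and N5-C7 stands at 15% of its change in bond order. As for the sequence, along the path C2-N1 lags behind C2-C4, and along the path C7-C6 changes before N5-C7. On average the four forming and breaking bonds stand at 20% of their change in bond order at the transition state, and this is an early transition state. The path runs in two stages through a single transition state, with no minimum between them.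

Next, the direction of electron flow, starting from the orbitals. The gap from the HOMO of partner A to the LUMO of partner B at B3LYP-D3(BJ)/def2-SVP, 6.2 eV, is larger than the gap from the HOMO of partner B to the LUMO of partner A at B3LYP-D3(BJ)/def2-SVP, 3.7 eV. At the alkyne end, C4 has a charge of -0.23 e on C4 at the reactant end of the path and a charge of -0.18 e on C4 at the transition state. Across the new bond to the other alkyne carbon, C7 has a charge of -0.03 e on C7 at the reactant end of the path and a charge of -0.06 e on C7 at the transition state.

Energies last. From here on, the setting, unless another is named: electronic energy, ωB97X-D/def2-SVP//B3LYP-D3(BJ)/def2-SVP, the gas phase, with a barrier measured from the separated molecules. The calculation puts the step at a barrier that comes to 18.6 kcal/mol above the separated molecules, in electronic energy at ωB97X-D/def2-SVP//B3LYP-D3(BJ)/def2-SVP in the gas phase. For the cost of bending the partners, the electronic distortion energy of partner B at B3LYP-D3(BJ)/def2-SVP in the gas phase, 14.5 kcal/mol, is smaller than that of partner A, 22.4 kcal/mol. The 22.4 kcal/mol of electronic energy to distort partner A, the 14.5 kcal/mol of electronic energy to distort partner B and the electronic interaction energy of -22.2 kcal/mol between them add up to the barrier of 14.7 kcal/mol in electronic energy above the separated molecules at B3LYP-D3(BJ)/def2-SVP in the gas phase. The step ends with a -109.9 kcal/mol reaction energy between the separate, relaxed molecules of the two sides, in electronic energy at ωB97X-D/def2-SVP//B3LYP-D3(BJ)/def2-SVP in the gas phase.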